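What do we actually mean by "the barrier" of this step, when one saddle point can be quoted as several different numbers?

Start with the bonds in `C[Si](C)(C)[C@H:6]([CH:5]=[CH2:7])[O:2][C:9](C(F)(F)F)=[NH:4]>>C[Si](C)(C)/[CH:6]=[CH:5]\[CH2:7][NH:4][C:9](C(F)(F)F)=[O:2]`: N4-C7 has to form and O2-C6 has to break. As drawn, from left to right, this step is a [3,3]-sigmatropic rearrangement of an allylic imidate to an amide (the Overman type). Reading the two sides of the drawing, C9-O2 rises to a double bond and N4-C9 drops to a single bond, while C6-C5 rises to a double bond and C5-C7 drops to a single bond. The atoms O2, C6, C5, C7, N4 and C9 make up the ring of six atoms at the transition state, which has the chair shape.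

Now your question can be split into smaller ones. How high does the saddle point stand above the reactant? Does that height move when the kind of energy changes? From which point is the count made? And where does the step end?

We need one convention to begin with: unless something else is named, an energy here is an electronic energy at ωB97M-V/def2-TZVP on geometries from B3LYP-D3(BJ)/def2-SVP in the gas phase and a barrier is counted from the reactant at its lowest located minimum. On that footing, the step has a 38.4 kcal/mol barrier in electronic energy above the reactant at its lowest located minimum at ωB97M-V/def2-TZVP//B3LYP-D3(BJ)/def2-SVP in the gas phase.

Now walk through the kinds of energy, one at a time, keeping the same saddle point in view. Next in line comes a 37.6 kcal/mol barrier in electronic energy with zero-point energy above the reactant at its lowest located minimum at ωB97M-V/def2-TZVP//B3LYP-D3(BJ)/def2-SVP in the gas phase. Then the calculation places a 37.1 kcal/mol barrier in enthalpy above the reactant at its lowest located minimum at ωB97M-V/def2-TZVP//B3LYP-D3(BJ)/def2-SVP in the gas phase. The same move can also be stated as a shift: the barrier, counted from the reactant at its lowest located minimum, falls by 1.3 kcal/mol when enthalpy takes the place of electronic energy at B3LYP-D3(BJ)/def2-SVP in the gas phase. Free energy is the next kind to look at, and here the step shows a 38.5 kcal/mol barrier in free energy (harmonic, 1 atm) above the reactant at its lowest located minimum at ωB97M-V/def2-TZVP//B3LYP-D3(BJ)/def2-SVP in the gas phase.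

Free energy still leaves open how the soft vibrations are treated. The treatment of low modes after Grimme gives each vibration an entropy between that of a harmonic oscillator and that of a free rotor, closer to the rotor the softer the vibration, while zero-point energy and enthalpy stay harmonic. With that treatment in place, the step has a 38.1 kcal/mol barrier in free energy (low modes after Grimme, 1 atm) above the reactant at its lowest located minimum at ωB97M-V/def2-TZVP//B3LYP-D3(BJ)/def2-SVP in the gas phase.

The standard state is the last choice among the kinds of energy. Moved to the other standard state, the harmonic count arrives at a 38.5 kcal/mol barrier in free energy (harmonic, 1 M) above the reactant at its lowest located minimum at ωB97M-V/def2-TZVP//B3LYP-D3(BJ)/def2-SVP in the gas phase. The count with Grimme's treatment arrives at a 38.1 kcal/mol barrier in free energy (low modes after Grimme, 1 M) above the reactant at its lowest located minimum at ωB97M-V/def2-TZVP//B3LYP-D3(BJ)/def2-SVP in the gas phase.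

That leaves the starting point of the count. The step starts from one molecule, and the barriers so far count from the reactant at its lowest located minimum. The minimum at the reactant end of the path is a starting point of its own. Counted from there, the step has a 38.4 kcal/mol barrier in electronic energy above the minimum at the reactant end of the path at ωB97M-V/def2-TZVP//B3LYP-D3(BJ)/def2-SVP in the gas phase.

Finally, where does the step lead? The step has a reaction energy of -16.6 kcal/mol in electronic energy between the minima at the two ends of the path at ωB97M-V/def2-TZVP//B3LYP-D3(BJ)/def2-SVP in the gas phase. The same path shows a reaction energy of -18.8 kcal/mol in electronic energy between the minima at the two ends of the path at B3LYP-D3(BJ)/def2-SVP in the gas phase.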